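Three groups stand at the labelled atoms of `C[c:6]1[n:3][n:4](C2CCCC2)[c:9](=O)[o:5]1>>C[C:6]#[N+:3][N-:4]C1CCCC1.O=[C:9]=[O:5]`: a methyl group on C6, a cyclopentyl group on N4, and a carbonyl oxygen on C9. The step drawn here, read from left to right, is a loss of carbon dioxide from a 1,3,4-oxadiazol-2(3H)-one to a nitrile imine.

What does the starting molecule look like? `C[c:6]1[n:3][n:4](C2CCCC2)[c:9](=O)[o:5]1` is built on a five-membered ring, which runs through C6, N3, N4, C9 and O5 and closes with the bond from O5 back to C6. C6 carries the methyl group and is drawn with a double bond to N3. N3 has no substituent: its only neighbours are C6 and N4. N4 has three neighbours, namely N3, C9 and the cyclopentyl carbon. C9 is a carbonyl carbon, set between N4 and O5, and O5 joins the two ring carbons C6 and C9.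

Does any hydrogen take part? No ring atom carries a hydrogen, and every hydrogen of the methyl and cyclopentyl groups stays where it is drawn.

Which bonds are lost? Two bonds break, C6-O5 and N4-C9, and both belong to the ring. These are the two links that tie the unit made of C9, O5 and the carbonyl oxygen to the rest of the ring, so that unit leaves as a molecule of its own. No bond forms between atoms that were apart in the reactant.

What is new in the products? In `C[C:6]#[N+:3][N-:4]C1CCCC1`, C6-N3 rises to a triple bond, N3 bears a formal positive charge and N4 a formal negative charge, and the open chain keeps its methyl group on C6 and its cyclopentyl group on N4. In `O=[C:9]=[O:5]`, C9-O5 rises to a double bond, and C9 now bears two doubly bonded oxygens.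

B3LYP-D3(BJ)/def2-SVP for energies, geometries and harmonic frequencies alike, an ideal gas at 298.15 K and 1 atm; in this class one molecule passes through the saddle point, and barriers count from the reactant at its lowest located minimum. From electronic to Gibbs free energy a barrier adds three changes: zero-point energy, thermal enthalpy, and entropy times minus the temperature. This reaction's barrier: 55.4 kcal/mol in electronic energy, 49.7 kcal/mol in free energy; the correction is -5.7 kcal/mol. One molecule keeps its translation and nearly all its rotation: the entropy term alone comes to -3.1 kcal/mol.

Over 83 counted reactions of the class: a median of -5.0 kcal/mol, -5.7 kcal/mol to -4.2 kcal/mol for four in five; here it lies at the lower end of that range. For a further reaction of the class: its electronic barrier less 5.0 kcal/mol, margin 0.8 kcal/mol: enough in at least four of five counted reactions. Here: 55.4 kcal/mol less 5.0 kcal/mol leaves 50.4 kcal/mol, against 49.7 kcal/mol computed: 0.7 kcal/mol apart, inside the margin.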